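At what share of its path does the saddle point of the step `C/[N:7]=[C:1](\C)[O:4][c:6]1ccc(C=O)cc1>>C[N:7]([C:1](C)=[O:4])[c:6]1ccc(C=O)cc1` lie, and where does that place it among the steps of its class?

The bond C6-N7 has to be made and the bond C6-O4 has to be broken. In the same step, O4-C1 rises to a double bond and C1-N7 drops to a single bond. The step drawn here, read from left to right, is a Chapman rearrangement.

The reactant is an aryl imidate, a neutral molecule with no formal charges. The carbon C1 has three partners: a methyl group, O4 by a single bond and N7 by a double bond. N7 bears a methyl group as its other substituent. O4 links C1 to C6, and C6 is a carbon of a six-membered benzene ring. That ring carries one further substituent, a formyl group, on the carbon para to C6. The two ring carbons next to C6 bear hydrogen, so C6 is flanked by ring atoms alone.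

The product is a tertiary amide. C1 still carries its methyl group, and it now holds O4 as a carbonyl oxygen, bonded to C1 alone. N7 has three carbon substituents: its methyl group, C1 and the ring carbon C6. The formyl group stands para to C6 on both sides of the arrow, now across the ring from the amide nitrogen. The aryl group has thus moved from O4 to N7, two atoms that are both bonded to C1 in the reactant. The two methyl groups, the formyl group and the other five ring carbons keep the bonds they have. No hydrogen moves, and reactant and product are isomers, so one molecule reacts by itself. The reacting atoms are C6, O4, C1 and N7, and the path in question runs from the imidate to the amide.

Energies are electronic, at B3LYP-D3(BJ)/def2-SVP in the gas phase, counted from the minimum at the reactant end of the path; how far a bond has come means the share made of its change in Wiberg bond order between the path's two ends. This step's barrier is 36.2 kcal/mol and its reaction energy -18.6 kcal/mol. The saddle point has C6-N7 at 1.77 Å (bond order 0.55) and C6-O4 at 1.63 Å (bond order 0.64). At the saddle point the two forming and breaking bonds have come 44% of their way on the mean; its class, 111 steps computed alike, has a median of 46%, with eight of ten from 45% to 47%: this step lies at the lower edge of that span, within a point of its end. Of these steps the half with a reaction energy of -18.7 kcal/mol or under has its saddle points at a median of 46%, the other half at 46%: within a point of each other: in this class the two halves do not part; this step is of the less downhill half. The 116 classes computed alike, cut in three by their median reaction energies: in the most downhill third (-107.7 kcal/mol to -31.9 kcal/mol) the classes' saddle points lie at a median of 27%, in the middle third at 40%, in the third at the uphill end (-6.0 kcal/mol to +37.8 kcal/mol) at 51%; this step's class, at -18.7 kcal/mol, is of the middle third; for related steps textbooks know this direction, the more downhill the earlier the saddle point, as the Hammond postulate. On a next step of this step's class allow for one point to either side of the class's median: eight of ten or more of its steps lie within that.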